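What can be read off the drawing alone? The reactant `C/[C:3]([N:4]1C[CH2:2]1)=[N:6]\C` has a three-membered ring made of N4 and two methylene carbons, one of them C2. N4 is bonded to C3, which carries a methyl group and a double bond to N6. N6 carries a methyl group of its own. The product `C[C:3]1=[N:4]C[CH2:2][N:6]1C` is a five-membered ring in which C2 is bonded to N6. The whole step is `C/[C:3]([N:4]1C[CH2:2]1)=[N:6]\C>>C[C:3]1=[N:4]C[CH2:2][N:6]1C`.

Which bonds have to change? C2-N4 breaks and C2-N6 forms. As drawn, the double bond sits between C3 and N6 in the reactant and between C3 and N4 in the product. The reacting atoms C2, N4, C3 and N6 make a ring of four atoms at the transition state.

What would one expect from this alone? The forecaster reasoned that N6 is tied to N4 through C3 alone, so that it could only approach C2 from the same side as the breaking bond. It judged such a front-side shift of carbon to be electronically costly, and it expected the barrier to reflect that. The forecaster thought the small ring would make stretching its carbon-nitrogen bond cheap. It also reasoned that N4 could take up the developing negative character. The forecaster argued that a product without the small ring should lie well below the reactant, and it expected the saddle point to come while the new bond was still long. It therefore pictured an uneven transition state, with the breaking bond expected to be further along than the forming one.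

How long are the two bonds at the saddle point? The geometry gives 2.13 Å for C2-N4 and 2.42 Å for C2-N6 at the transition state. On the breaking bond: the forecast of 2.05 Å for C2-N4 came out 0.08 Å too short, which counts as a hit. On the forming bond: the forecast of 2.20 Å for C2-N6 came out 0.22 Å too short.

Lengths of two different bonds are awkward to weigh against each other, and a second yardstick is needed. A word on terms: by bond order is meant the Wiberg bond order in the IAO basis, by charge the IAO charge, at B3LYP-D3(BJ)/def2-SVP on the data set's geometries. The calculation gives a C2-N4 bond order of 0.48 at the transition state and a C2-N6 bond order of 0.27. On how far each has come: C2-N4 stands at 52% of its change in bond order, and C2-N6 stands at 26% of its change in bond order. On the two changing bonds: the blind forecast that C2-N4 would be further along than C2-N6 at the transition state holds: at the transition state, C2-N6 is less advanced than C2-N4.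

What of the two bonds that C3 shares with the nitrogens? The calculation gives an N6-C3 bond order of 1.61 at the transition state and a C3-N4 bond order of 1.31. Where does the charge sit on the two nitrogens? The calculation finds a charge of -0.37 e on N4 and a charge of -0.36 e on N6.

Which side does the saddle point look like? On average, the two forming and breaking bonds have made 39% of their change in bond order on average, and this is an early transition state.

Only now is the height worth asking about, and a convention has to be fixed beforehand: barriers are counted from the reactant as the data set optimised it on its own; unless something else is named they are given in electronic energy, in the gas phase, at B3LYP-D3/TZVP. The energies are the RGD1 data set's own, at B3LYP-D3/TZVP; the set assigned the saddle point to this reaction with a trained classifier and reports no path followed from it at a DFT level; bond orders and charges are ours, at B3LYP-D3(BJ)/def2-SVP on the data set's geometries. The data set lists this step in the opposite direction: the side told here as the reactant is the one that it lists as the product, and the barrier told here is counted from the data set's own energies of the saddle point and of that side.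

How high is the climb? The calculation gives a 42.6 kcal/mol barrier in electronic energy at B3LYP-D3/TZVP in the gas phase (above the reactant as the data set optimised it on its own). On the barrier: the blind forecast of 38.0 kcal/mol for the barrier in electronic energy at B3LYP-D3/TZVP in the gas phase (above the reactant as the data set optimised it on its own) came out 4.6 kcal/mol too low.

How do the two sides compare? The calculation gives a -30.1 kcal/mol reaction energy in electronic energy at B3LYP-D3/TZVP in the gas phase (between the molecules of the two sides, each as the data set optimised it on its own). What does the way back cost? The calculation gives a reverse barrier in electronic energy at B3LYP-D3/TZVP in the gas phase (above the product as the data set optimised it on its own) that comes to 72.8 kcal/mol.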